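What has to be known here, and in what order? Start from the drawing: `COC(=O)C[C:7]1=[C:2](Cl)[C:10](=[O:3])[C:5](=[O:8])[O:4]1>>COC(=O)C[C:7]([C:2](Cl)=[C:10]=[O:3])=[O:4].[C-:5]#[O+:8]`. As drawn, from left to right, this step is a loss of carbon monoxide from a furan-2,3-dione to an alpha-oxoketene.

The forecaster reasoned that the whole matter turned on C5 and its two ring bonds. The drawn ring has five atoms. C5 carries O8 and is bonded to O4 and C10. C2 carries the chlorine, and C7 carries the side chain with the ester group. Both O4-C5 and C5-C10 break, and carbon monoxide leaves.

The forecaster argued that two bonds to one carbon must stretch at once, and it expected that stretching to set the height of the barrier. The forecaster supposed that the chlorine on C2 and the ester-bearing side chain on C7 should stabilise the developing ketene, and judged that this would moderate the barrier, but the premise is probably mistaken: chlorine usually destabilises a ketene, and the ester is not conjugated with it. The oxygen side was expected to lead, since the lone pairs of the ring oxygen could push into C7 to start forming the ketone. O4-C5 should stretch further than C5-C10, and the carbon-carbon bond should lengthen moderately. The forecaster judged that the transition state would lie centrally between reactant and product, with both bonds partly broken.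

Three things now need answers. Is there a saddle point between ring and open chain, how high does it stand, and where are the two bonds when the system reaches it? On the opening question, the optimised structure carries a single imaginary frequency of 181i cm-1. Which motion belongs to that mode? O4-C5 makes up 35% of the stretching of the two breaking bonds in the imaginary mode, and C5-C10 makes up 65% of the stretching of the two breaking bonds in the imaginary mode.

A height means nothing until its terms are fixed. What follows is electronic energy at B3LYP-D3(BJ)/def2-TZVP on geometries from B3LYP-D3(BJ)/def2-SVP in the gas phase wherever nothing else is named, with each barrier counted from the minimum at the reactant end of the path. How much energy does the climb take? In the calculation, the barrier in electronic energy above the minimum at the reactant end of the path in the gas phase, always with the saddle point and the minima on both sides as optimised at B3LYP-D3(BJ)/def2-SVP, comes to 28.7 kcal/mol at B3LYP-D3(BJ)/def2-SVP, 27.9 kcal/mol at B3LYP-D3(BJ)/6-31G(d), 29.5 kcal/mol at M06-2X/def2-TZVP, 35.8 kcal/mol at PBE0-D3(BJ)/def2-SVP and 25.7 kcal/mol at B3LYP-D3(BJ)/def2-TZVP. The blind forecast of 33.0 kcal/mol for the barrier in electronic energy above the minimum at the reactant end of the path at B3LYP-D3(BJ)/def2-TZVP//B3LYP-D3(BJ)/def2-SVP in the gas phase was 7.3 kcal/mol too high.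

What separates the two ends of the path? Next comes a reaction energy of 14.8 kcal/mol in electronic energy between the minima at the two ends of the path at B3LYP-D3(BJ)/def2-TZVP//B3LYP-D3(BJ)/def2-SVP in the gas phase.

An energy leaves the geometry open, and the geometry needs its own numbers. Take the carbon-oxygen bond to the departing carbon. The optimised structures have an O4-C5 distance of 1.39 Å at the reactant end of the path and an O4-C5 distance of 2.16 Å at the transition state. The forecast of 2.00 Å for O4-C5 was 0.16 Å too short.

The carbon-carbon bond is the remaining one to check, with a C5-C10 distance of 1.56 Å at the reactant end of the path and a C5-C10 distance of 2.13 Å at the transition state. The forecast of 1.85 Å for C5-C10 was 0.28 Å too short.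

Distances are one measure, and bond orders are another. The charges are IAO charges and the bond orders are of Wiberg's kind, in the IAO basis, at B3LYP-D3(BJ)/def2-SVP. The saddle point has an O4-C5 bond order of 0.19 at the transition state and a C5-C10 bond order of 0.31. What of the bonds that stay in the chain? The same structure shows an O4-C7 bond order of 1.65, a C10-C2 bond order of 1.43 and a C10-O3 bond order of 1.98. And the departing fragment? It has a C5-O8 bond order of 2.43.

How far along are the two breaking bonds? O4-C5 stands at 80% of its change in bond order, and C5-C10 stands at 64% of its change in bond order. On average the two breaking bonds stand at 72% of their change in bond order. The blind forecast that the transition state would be central does not hold: the saddle point is late.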